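I read the drawing before anything else. One molecule is `c1ccc([N-:8][N+:2]#[CH:6])cc1`. A phenyl group sits on N8. C6 carries one hydrogen and nothing else. N2 stands between them, triply bonded to C6 and singly bonded to N8, with a formal plus on N2 and a formal minus on N8. The other molecule is `O=C(C(F)(F)F)[CH:3]=[CH2:1]`. C3 carries a carbonyl group, and that carbonyl carbon bears a trifluoromethyl group. C1 is a plain methylene end, doubly bonded to C3. So there are two ends on each side. Which end meets which?

I draw one answer: `c1ccc([N-:8][N+:2]#[CH:6])cc1.O=C(C(F)(F)F)[CH:3]=[CH2:1]>>O=C(C(F)(F)F)[C@@H:3]1[CH:6]=[N:2][N:8](c2ccccc2)[CH2:1]1`. Here C6-C3 forms and N8-C1 forms. This path goes by the name substituted carbon at carbon. I draw the other answer: `c1ccc([N-:8][N+:2]#[CH:6])cc1.O=C(C(F)(F)F)[CH:3]=[CH2:1]>>O=C(C(F)(F)F)[C@@H:3]1[N:8](c2ccccc2)[N:2]=[CH:6][CH2:1]1`. Here C6-C1 forms and N8-C3 forms. This path goes by the name substituted carbon at nitrogen. Either way the product holds a five-membered ring with N2 and N8 side by side. Either way C1-C3 drops to a single bond, and C6-N2 goes from triple to double as drawn.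

What would a forecaster say from the structures alone? The forecaster reasoned that C6 would be the nucleophilic end of the dipole. It thought that the ketone would pull density from C1 and leave C1 as the most electrophilic site of the alkene. The forecaster argued that the strong donor end should pair with the strong acceptor end. That pairing would mean C6-C1 and N8-C3. The forecaster expected that the substituted carbon at nitrogen path would have the lower barrier. It guessed a size for the gap between the two barriers too.

What follows is electronic energy at ωB97M-V/def2-TZVP on geometries from B3LYP-D3(BJ)/def2-SVP in the gas phase, with each barrier counted from the separated molecules, wherever nothing else is named. The blind forecast that the substituted carbon at nitrogen path would have the lower barrier holds: the barrier in electronic energy above the separated molecules at ωB97M-V/def2-TZVP//B3LYP-D3(BJ)/def2-SVP in the gas phase on the substituted carbon at carbon path, 1.3 kcal/mol, is higher than that on the substituted carbon at nitrogen path, -0.8 kcal/mol. As for the size of the gap, the blind forecast of 2.5 kcal/mol for the gap by which the substituted carbon at nitrogen path would lie below the other, both barriers taken in electronic energy above the separated molecules at ωB97M-V/def2-TZVP//B3LYP-D3(BJ)/def2-SVP in the gas phase, came out 0.4 kcal/mol too large, which counts as a hit.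

Now I stop at the transition states and go bond by bond. Charges are IAO charges and bond orders are Wiberg bond orders in the IAO basis, at B3LYP-D3(BJ)/def2-SVP. On each path the reacting atoms form a ring of five atoms at the transition state, and the carbonyl group on C3 is s-trans.

I take the substituted carbon at carbon path now. Two bonds form on it, C6-C3 and N8-C1. C6-C3 stands at 21% of its change in bond order at the transition state of the substituted carbon at carbon path. N8-C1 stands at 25% of its change in bond order. I note what that pair of figures comes to: N8-C1 and C6-C3 are about equally far along at the transition state of the substituted carbon at carbon path.

I move to the substituted carbon at nitrogen path. Its two new bonds are C6-C1 and N8-C3. C6-C1 stands at 23% of its change in bond order at the transition state of the substituted carbon at nitrogen path. N8-C3 stands at 9% of its change in bond order. I place both paths on the reaction coordinate: the transition state is early in both paths.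

Now I set the two paths side by side. The substituted carbon at nitrogen path is favoured over the substituted carbon at carbon path, of the paths computed. In the calculation, the barrier in electronic energy above the separated molecules at ωB97M-V/def2-TZVP//B3LYP-D3(BJ)/def2-SVP in the gas phase of the substituted carbon at carbon path lies 2.1 kcal/mol above that of the substituted carbon at nitrogen path.

Next I turn to the charges at the two transition states. I start with the atom that carries the phenyl group. The charge on N8 at the transition state of the substituted carbon at nitrogen path, -0.17 e, and that at the transition state of the substituted carbon at carbon path, -0.17 e, are about the same. At C6 I read -0.13 e on C6 at the transition state of the substituted carbon at nitrogen path and -0.11 e on C6 at the transition state of the substituted carbon at carbon path. At the methylene end, C1, I read -0.25 e on C1 at the transition state of the substituted carbon at nitrogen path and -0.24 e on C1 at the transition state of the substituted carbon at carbon path. At C3, the carbon with the carbonyl group, I read -0.21 e on C3 at the transition state of the substituted carbon at nitrogen path and -0.22 e on C3 at the transition state of the substituted carbon at carbon path.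

I look at the two products next. The reaction energy in electronic energy between the separate, relaxed molecules of the two sides at ωB97M-V/def2-TZVP//B3LYP-D3(BJ)/def2-SVP in the gas phase on the substituted carbon at nitrogen path, -65.3 kcal/mol, is lower than that on the substituted carbon at carbon path, -64.2 kcal/mol.

One more pair of barriers remains for me to read. The barrier in electronic energy above the separated molecules at B3LYP-D3(BJ)/def2-SVP in the gas phase on the substituted carbon at carbon path, -2.7 kcal/mol, is higher than that on the substituted carbon at nitrogen path, -6.2 kcal/mol.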